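In `COC(=O)[C@@H:9](C)[C:8](=O)[CH:1]=[N+:5]=[N-:7]>>COC(=O)[C@@H:9](C)[CH:1]=[C:8]=O.[N:5]#[N:7]`, the ketone carbon C8 stands between two reacting neighbours: C1, the carbon of the diazo group, and C9, the carbon next to the ester group. As drawn, from left to right, this step is a Wolff rearrangement. The reactant is an open-chain diazo ketone that also holds a methyl ester. C1 bears one hydrogen and is doubly bonded to N5; N5 carries a formal positive charge and is doubly bonded to the terminal N7, which carries a formal negative charge. C8 bears the ketone oxygen and is singly bonded to C1 and to C9. C9 is a stereocentre with four different substituents: a hydrogen, a methyl group, the methoxycarbonyl group and C8. The ester group is attached directly to C9, and none of its own bonds changes. Five bonds change between the labelled atoms. C1-N5 breaks, and N5-N7 rises to a triple bond, so N5 and N7 depart as neutral dinitrogen. C9-C8 breaks and C9-C1 forms, so C9 keeps its hydrogen, its methyl group and its ester group and exchanges C8 for C1 as its fourth partner. C8-C1 rises to a double bond. The organic product is a ketene: C1 now bears a hydrogen and C9, and C8 bears only C1 and its oxygen. Neither product carries a formal charge. Geometries from B3LYP-D3(BJ)/def2-SVP; on them electronic energies in the gas phase, barriers from the reactant at its lowest located minimum. The barrier of this step: 47.5 kcal/mol at B3LYP-D3(BJ)/def2-SVP; 36.9 kcal/mol at ωB97M-V/def2-TZVP; the move, -10.6 kcal/mol. Among the 101 steps of its class computed alike the median move is -10.2 kcal/mol; between -11.1 kcal/mol and -8.2 kcal/mol lie eight of ten: this step lies inside that span. The barrier at B3LYP-D3(BJ)/def2-SVP with the class's median added came within 2.0 kcal/mol of the barrier at ωB97M-V/def2-TZVP in eight of ten or more of these steps: allow for as much on a next step of the class. This step's own sum, 37.3 kcal/mol, misses its barrier at ωB97M-V/def2-TZVP by 0.4 kcal/mol: within the allowance; with nothing added the two barriers lie 10.6 kcal/mol apart; this step is one of the 101 steps counted.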